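`C[C:1](=[CH2:8])[CH2:9][S@@:4](C)=[O:2]`

Two bonds carry this rearrangement as drawn: C8-O2 forms and C9-S4 breaks. The starting material is `C=C(C)C[S@@](C)=O`, written with atom labels as `C[C:1](=[CH2:8])[CH2:9][S@@:4](C)=[O:2]`, and the outcome is `C=C(C)COSC`, with labels `C[C:1]([CH2:8][O:2][S:4]C)=[CH2:9]`. In the starting material the sulfur atom S4 bears a methyl group, the oxygen atom O2 and the methylene carbon C9. C9 is attached to C1, which carries a methyl group of its own and a double bond to the terminal methylene C8. In the outcome, O2 stands between C8 and S4, and the terminal methylene of the alkene is now C9. The drawn structures therefore require three further changes: C8-C1 drops to a single bond, S4-O2 drops to a single bond, and C1-C9 rises to a double bond. The atoms S4, O2, C8, C1 and C9 are the ones that take part, and at the transition state they make up a ring of five atoms.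

Reading the structures settles which bonds change; it leaves several matters open. Where on the path does the transition state lie? Which of the two bonds, the one to oxygen or the one to sulfur, has come further there? Does the path pass through one stage or through several? How high is the barrier?

Two conventions are needed for what comes next. Throughout, by bond order is meant the Wiberg bond order in the IAO basis. For the energies, unless something else is named, an energy here is an electronic energy at B3LYP-D3(BJ)/def2-SVP in the gas phase, and a barrier is counted from the minimum at the reactant end of the path.

The place to begin is the reactant end of the stretch, with attention to the distance between O2 and the terminal carbon C8 and to the bond that still holds C9 to sulfur. The calculation gives that at 1% of the stretch of the path in which the bonds change the electronic energy at B3LYP-D3(BJ)/def2-SVP in the gas phase is 3.5 kcal/mol above the minimum at the reactant end of the path, with C8-O2 at 2.82 Å (bond order 0.03), C9-S4 at 1.95 Å (0.75).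

The next thing to look at is the same pair of contacts near the middle of the stretch, where the ring of five atoms is the feature of interest. According to the calculation, at 51% of that stretch the energy is 14.1 kcal/mol, with C8-O2 at 2.19 Å (bond order 0.28), C9-S4 at 2.44 Å (0.40).

The position of the saddle point can now be taken up. The calculation finds that the transition state lies at 56% of the stretch of the path in which the bonds change, and judged by how far the bond changes have come, the transition state is central. As to the two bonds, at the transition state, C9-S4 is further along than C8-O2. The calculation further places each bond on the stretch: C9-S4 is half changed at 50% of the stretch of the path in which the bonds change, and C8-O2 is half changed at 67% of that stretch. On the question of stages, the path has a single stage.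

What remains is the height of the climb. For the path itself the calculation gives a barrier of 14.3 kcal/mol in electronic energy above the minimum at the reactant end of the path at B3LYP-D3(BJ)/def2-SVP in the gas phase. A second treatment of the same geometries gives a barrier of 27.9 kcal/mol in electronic energy above the minimum at the reactant end of the path at ωB97M-V/def2-TZVP//B3LYP-D3(BJ)/def2-SVP in the gas phase.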